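Class, let us put this step on the board: `CCO[C:8]1=[C:3](C(=O)OC)[C@H:1]2O[C@@H:4]1[CH:6]=[CH:7]2>>CCO[C:8]#[C:3]C(=O)OC.o1[cH:1][cH:7][cH:6][cH:4]1`. The forecaster thought that both breaking bonds would go in one concerted pericyclic step and would stay out of lockstep. The forecaster reasoned that two alkene carbons with very different substituents would let go unevenly.

To follow that thought, read the drawing with me. What sits where? C3 and C8 share a double bond in the reactant `CCO[C:8]1=[C:3](C(=O)OC)[C@@H:1]2[CH:7]=[CH:6][C@H:4]1O2`. C3 bears the ester group and C8 bears the ethoxy group. C1 and C4 are the two bridgeheads, and the ring oxygen links them. C6 and C7 share the other double bond of the bicycle. C1 is bonded to C3 and C4 is bonded to C8, and these are the two bonds that break. C1-C7 and C6-C4 gain double-bond character and C7-C6 drops to a single bond, which leaves the furan `c1ccoc1`. C3 and C8 depart as the alkyne `CCO[C:8]#[C:3]C(=O)OC`, with C8-C3 as its triple bond. As drawn, from left to right, this step is a retro-Diels-Alder loss of an alkyne from a 7-oxanorbornadiene to a furan.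

Now back to the forecast. Which bond should be the looser one? The forecaster argued that C8 with its ethoxy donor should stay bound more strongly than C3 with its ester acceptor. On this reasoning C1-C3 should loosen first and should be the longer bond at the transition state, while C4-C8 should trail it.

What of the barrier? The forecaster reasoned that release of the bicyclic framework, the new furan ring and a conjugated alkyne would all act as driving forces. It judged that these gains should bring the barrier under that of an unactivated relative.

And where on the path should the transition state lie? The forecaster argued that the furan ring would pay off only once the fragments had largely separated. It reasoned that the alkyne carbons would also have to rehybridize substantially. It concluded that the transition state would be central, with both bonds well stretched and the separation incomplete.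

Now to the calculation. How high is the climb? What follows is free energy (low modes after Grimme, 1 atm) at ωB97M-V/def2-TZVP on geometries from B3LYP-D3(BJ)/def2-SVP in the gas phase wherever nothing else is named, with each barrier counted from the minimum at the reactant end of the path. For the step as a whole, the calculation gives a 19.4 kcal/mol reaction energy in free energy (low modes after Grimme, 1 atm) between the minima at the two ends of the path at ωB97M-V/def2-TZVP//B3LYP-D3(BJ)/def2-SVP in the gas phase. The climb to the saddle point comes out as a barrier of 44.2 kcal/mol in free energy (low modes after Grimme, 1 atm) above the minimum at the reactant end of the path at ωB97M-V/def2-TZVP//B3LYP-D3(BJ)/def2-SVP in the gas phase. The blind forecast of 26.0 kcal/mol for the barrier in free energy (low modes after Grimme, 1 atm) above the minimum at the reactant end of the path at ωB97M-V/def2-TZVP//B3LYP-D3(BJ)/def2-SVP in the gas phase lies 18.2 kcal/mol under the calculated value.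

Next, watch the two bonds that break. The optimised reactant has C1-C3 measuring 1.56 Å at the reactant end of the path and C4-C8 measuring 1.55 Å. And at the saddle point? The optimised structure there has C1-C3 measuring 2.24 Å at the transition state. The forecast of 2.32 Å for C1-C3 is 0.08 Å longer than the calculated value and counts as a hit. Its partner on the other side of the bicycle comes in with C4-C8 measuring 2.16 Å. The forecast of 2.12 Å for C4-C8 is 0.04 Å shorter than the calculated value and counts as a hit.

Lengths are one measure of a bond, and the electrons give you others. Bond orders are Wiberg bond orders in the IAO basis and charges are IAO charges, at B3LYP-D3(BJ)/def2-SVP. Look at the two alkyne carbons. One of them shows C8 with a charge of 0.25 e at the reactant end of the path beside C8 with a charge of 0.17 e at the transition state. The other shows C3 with a charge of -0.19 e at the reactant end of the path beside C3 with a charge of -0.24 e at the transition state.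

What do the bond orders say? For the two breaking bonds, the bond order of C1-C3 at the transition state, 0.32, and that of C4-C8, 0.35, are about the same. Around the furan ring, the saddle point has a bond order of 1.34 for C1-C7 at the transition state, a bond order of 1.33 for C6-C4 and a bond order of 1.51 for C7-C6. Between the alkyne carbons you find a bond order of 2.16 for C8-C3.

How far along are the breaking bonds, then? C1-C3 stands at 67% of its change in bond order. C4-C8 stands at 63% of its change in bond order. The two breaking bonds have made 65% of their change in bond order on average. The blind forecast that the transition state would be central does not hold: this is a late transition state.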